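`O=[C:7]1[O:8][CH2:2][C@H:9]1OC(F)(F)F`

C9-C7, C2-O8, C9-C2 and O8-C7 are the four bonds at stake in `O=[C:7]1[O:8][CH2:2][C@H:9]1OC(F)(F)F>>O=[C:7]=[O:8].FC(F)(F)O[CH:9]=[CH2:2]`. The step drawn here, read from left to right, is a loss of carbon dioxide from a beta-lactone ([2+2] cycloreversion to an alkene).

What is the starting molecule? It is a ring of four atoms, C7, O8, C2 and C9, closed by the bond between C9 and C7. C7 is the carbonyl carbon and carries a further oxygen outside the ring through a double bond. O8 is the ring oxygen, single-bonded to C7 and to C2. C2 is a methylene carbon with two hydrogens. C9 carries one hydrogen and a trifluoromethoxy group, attached through its oxygen, and it is the one stereocentre as drawn.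

Which bonds are lost? C9-C7 breaks, and this parts the carbonyl carbon from the carbon with the trifluoromethoxy group. C2-O8 breaks as well, and this parts the ring oxygen from the methylene carbon. These two ring bonds share no atom, and the ring is opened in two places. Its atoms end up in two separate molecules, C7 with O8 in one and C9 with C2 in the other.

What becomes of the two ring bonds that remain? O8-C7 rises to a double bond. C9-C2 rises to a double bond. No new link forms between atoms, as each of these pairs was joined already.

What are the products? The fragment with C7 is carbon dioxide, in which C7 now bears two double bonds to oxygen. The other fragment is a vinyl ether. C9 bears its hydrogen and the trifluoromethoxy group at one end of the new double bond, C2 bears its two hydrogens at the other, and C9 has ceased to be a stereocentre.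

Both barriers count from the reactant at its lowest located minimum, at B3LYP-D3(BJ)/def2-SVP in the gas phase, with geometries and harmonic frequencies of that level; in this class one molecule passes through the saddle point. Added here is the change in zero-point energy, the energy that a molecule's vibrations keep even at absolute zero. 43.1 kcal/mol in electronic energy, 40.2 kcal/mol with zero-point energy: a correction of -2.9 kcal/mol. Four in five of 170 counted reactions of the class show a correction from -2.8 kcal/mol to -2.0 kcal/mol, median -2.4 kcal/mol. A margin of 0.4 kcal/mol around the electronic barrier less 2.4 kcal/mol took in at least four in five of these reactions: keep it for a further reaction. 43.1 kcal/mol less 2.4 kcal/mol leaves 40.7 kcal/mol; computed: 40.2 kcal/mol; the gap, 0.5 kcal/mol, lies outside the margin.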